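Bonds to be made and broken in `C[C:2](=[CH2:3])[CH-:1][N+:9]#[C:6]c1ccncc1>>C[C:2]1=[CH:1][N:9]=[C:6](c2ccncc2)[CH2:3]1`: C6-C3 forms, and no bond breaks. The step drawn here, read from left to right, is a 1,5-electrocyclisation of a C-vinyl nitrile ylide. In the reactant `[CH2:3]=[C:2](C)[CH-:1][N+:9]#[C:6]c1ccncc1`, C1 carries one hydrogen and the formal negative charge, and it is joined to N9, which carries the formal positive charge. N9 is triply bonded to C6, and C6 bears a pyridyl ring, attached at the carbon para to the ring nitrogen. On its other side C1 is joined to C2, which bears a methyl group and is double-bonded to C3, a methylene end. The chain C6, N9, C1, C2, C3 has five atoms, with C6 and C3 at its ends. C1-C2 rises to a double bond, and C2-C3 drops to a single bond. C6-N9 is drawn triple in the reactant and double in the product. New in the product `C[C:2]1=[CH:1][N:9]=[C:6](c2ccncc2)[CH2:3]1` is a five-membered ring, closed by C6-C3, with C3 now a ring methylene, C6 a ring carbon bearing the pyridyl group, and both formal charges gone. Gas phase, electronic energies, barriers from the reactant at its lowest located minimum; the geometries come from B3LYP-D3(BJ)/def2-SVP. 12.9 kcal/mol at B3LYP-D3(BJ)/def2-SVP, 10.3 kcal/mol at ωB97M-V/def2-TZVP: this step's barrier moves by -2.6 kcal/mol between the two. In its class the 145 steps computed alike have a median move of -2.7 kcal/mol; eight of ten are found in the span from -3.6 kcal/mol to -2.0 kcal/mol: this step lies inside that span. For a next step computed alike, put the ωB97M-V/def2-TZVP barrier at the B3LYP-D3(BJ)/def2-SVP barrier plus the class's median, allowance 0.9 kcal/mol: in the class itself that held for eight of ten or more of the steps. This step's own barriers, 12.9 kcal/mol at B3LYP-D3(BJ)/def2-SVP and 10.3 kcal/mol at ωB97M-V/def2-TZVP, differ by 2.6 kcal/mol; adding the median gives 10.2 kcal/mol and leaves 0.1 kcal/mol: within the allowance. The 145 steps counted include this step.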